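`CC(C)(C)O[CH2:2][C:6][N:5](C)C`

A: Look at the two carbons as drawn on the left. C6 bears the dimethylamino group through N5 and has two bonds, to N5 and to C2. C2 bears the tert-butoxy group through its oxygen, along with H2 and one further hydrogen.

B: Write the step out.

A: Here it is: `CC(C)(C)O[CH2:2][C:6][N:5](C)C>>CC(C)(C)O/[CH:2]=[CH:6]\[N:5](C)C`

B: What kind of step is that?

A: The step drawn here, read from left to right, is a 1,2-shift of hydrogen in a singlet carbene.

B: Where does H2 stand on each side?

A: On the left it sits on C2, and on the right it sits on C6. C6 is the direct neighbour of C2, so H2 crosses the one bond C2-C6.

B: Which bonds does the drawing change?

A: H2-C6 forms and H2-C2 breaks, in the same step. C2-C6 rises to a double bond.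

B: And the two groups?

A: The oxygen stays on C2 on both sides, with the tert-butyl group on it. N5 stays on C6, with its two methyl groups. Each carbon of the new double bond carries one hydrogen on the right.

B: In what terms do we follow the path?

A: The setting, unless another is named: electronic energy, B3LYP-D3(BJ)/def2-SVP, the gas phase, with a barrier measured from the minimum at the reactant end of the path. Also, by bond order is meant the Wiberg bond order in the IAO basis, by charge the IAO charge.

B: What do the bonds to H2 look like near the start of the stretch?

A: Watching H2, the point at 3% of the stretch of the path in which the bonds change has an electronic energy at B3LYP-D3(BJ)/def2-SVP in the gas phase of 5.2 kcal/mol above the minimum at the reactant end of the path, with 1.80 Å for H2-C6 (bond order 0.06), 1.13 Å for H2-C2 (0.85).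

B: Where does the transition state lie?

A: The transition state lies at 49% of the stretch of the path in which the bonds change.

B: Is it early, central or late by the bond changes?

A: Judged by how far the bond changes have come at the transition state, 48% on average (under 40% early, over 60% late), the transition state is central; the per cent of the stretch says where it lies on the way, which is another measure. The path runs in one stage.

B: How high is the transition state?

A: The path has a 21.8 kcal/mol barrier above the minimum at the reactant end of the path, in electronic energy at B3LYP-D3(BJ)/def2-SVP in the gas phase. Right beside it stands a 23.5 kcal/mol barrier above the minimum at the reactant end of the path, in electronic energy at ωB97M-V/def2-TZVP//B3LYP-D3(BJ)/def2-SVP in the gas phase.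

B: And H2 on the far side of the saddle point?

A: Looking again at H2-C6 and H2-C2, the point at 97% of the stretch of the path in which the bonds change has an electronic energy at B3LYP-D3(BJ)/def2-SVP in the gas phase of 6.4 kcal/mol below the minimum at the reactant end of the path, with 1.13 Å for H2-C6 (bond order 0.88), 1.79 Å for H2-C2 (0.05). At 97% of that stretch the path is not yet at its end: the energy there lies 28.0 kcal/mol above the minimum at the product end of the path. The step has a reaction energy that comes to -34.4 kcal/mol between the minima at the two ends of the path, in electronic energy at B3LYP-D3(BJ)/def2-SVP in the gas phase.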